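In `C[Si](C)(C)[C:1](C)=[C:3]=O`, C1 carries a trimethylsilyl group and a methyl group and is doubly bonded to C3, whose other double bond goes to the terminal oxygen. In `FC(F)[CH:5]=[O:7]`, C5 carries one hydrogen and a difluoromethyl group and is doubly bonded to O7. Two bonds form: C1-C5 joins the carbon bearing silicon to the carbon bearing the difluoromethyl group, and C3-O7 joins the carbon bearing the terminal oxygen to the aldehyde oxygen. C1-C3 drops to a single bond and C5-O7 drops to a single bond. The product `C[C@@]1([Si](C)(C)C)C(=O)O[C@H]1C(F)F` is a four-membered ring of three carbon atoms and one oxygen atom, with a carbonyl group in the ring.

How high is the saddle point of this step, and what does the word barrier mean for it? Which kind of energy is quoted, and from which starting point is it counted? Unless something else is named, an energy here is an electronic energy at ωB97M-V/def2-TZVP on geometries from B3LYP-D3(BJ)/def2-SVP in the gas phase, and a barrier is counted from the separated molecules. On this convention the step has a 23.0 kcal/mol barrier in electronic energy above the separated molecules at ωB97M-V/def2-TZVP//B3LYP-D3(BJ)/def2-SVP in the gas phase.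

What does zero-point vibration do to that number? The step now carries a 23.8 kcal/mol barrier in electronic energy with zero-point energy above the separated molecules at ωB97M-V/def2-TZVP//B3LYP-D3(BJ)/def2-SVP in the gas phase. Thermal terms come next, and enthalpy is the nearest kind to ask about. The calculation arrives at a 23.2 kcal/mol barrier in enthalpy above the separated molecules at ωB97M-V/def2-TZVP//B3LYP-D3(BJ)/def2-SVP in the gas phase. Going from electronic energy to enthalpy at B3LYP-D3(BJ)/def2-SVP in the gas phase moves the barrier, counted from the separated molecules, by 0.3 kcal/mol, which counts as about the same.

Free energy is the next kind, with all vibrations treated as harmonic. How high does the saddle point stand then? The step carries a 37.3 kcal/mol barrier in free energy (harmonic, 1 atm) above the separated molecules at ωB97M-V/def2-TZVP//B3LYP-D3(BJ)/def2-SVP in the gas phase. Going from electronic energy to free energy (harmonic, 1 atm) at B3LYP-D3(BJ)/def2-SVP in the gas phase raises the barrier, counted from the separated molecules, by 14.3 kcal/mol.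

The treatment of low modes after Grimme gives each vibration an entropy between that of a harmonic oscillator and that of a free rotor, the closer to the rotor the softer the vibration, while zero-point energy and enthalpy stay harmonic. With that treatment the step has a 37.9 kcal/mol barrier in free energy (low modes after Grimme, 1 atm) above the separated molecules at ωB97M-V/def2-TZVP//B3LYP-D3(BJ)/def2-SVP in the gas phase.

The last variation is the standard state, a change from a reference pressure to a reference concentration. The step then carries a 35.4 kcal/mol barrier in free energy (harmonic, 1 M) above the separated molecules at ωB97M-V/def2-TZVP//B3LYP-D3(BJ)/def2-SVP in the gas phase. The low-mode treatment gives a 36.0 kcal/mol barrier in free energy (low modes after Grimme, 1 M) above the separated molecules at ωB97M-V/def2-TZVP//B3LYP-D3(BJ)/def2-SVP in the gas phase.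

From where is the barrier counted? Everything so far takes the separated molecules as zero. A second starting point gives a 28.7 kcal/mol barrier in electronic energy above the complex of the two partners at ωB97M-V/def2-TZVP//B3LYP-D3(BJ)/def2-SVP in the gas phase. The matching value for the concentration standard state is a 30.0 kcal/mol barrier in free energy (harmonic, 1 M) above the complex of the two partners at ωB97M-V/def2-TZVP//B3LYP-D3(BJ)/def2-SVP in the gas phase. How far apart do the two zeros lie? Counted from the complex of the two partners the barrier in electronic energy at B3LYP-D3(BJ)/def2-SVP in the gas phase is 9.6 kcal/mol higher than counted from the separated molecules. Keep basis-set superposition in mind: with a double-zeta basis, partners that sit close use each other's basis functions, so the complex and the saddle point both come out a few kcal/mol too low relative to the separated molecules.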